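Seeing `C[S:7]Cc1cccc(Cl)c1.C[CH2:2][Br:1]>>C[S@@+:7](Cc1cccc(Cl)c1)[CH2:2]C.[Br-:1]`, the forecaster pictured sulfur coming in on the methylene carbon from the side opposite the bromine. As drawn, from left to right, this step is a bimolecular alkylation of a sulfide by an alkyl halide to a sulfonium salt. The drawing alone fixes what changes: S7-C2 forms and C2-Br1 breaks, and a neutral pair on the left gives a cation and a bromide anion on the right. S7 carries a methyl group and a benzyl group with chlorine on the ring, meta to the methylene link. C2 is the methylene carbon of the ethyl group and carries Br1. Partner A is `C[S:7]Cc1cccc(Cl)c1`, which bears S7, and partner B is `C[CH2:2][Br:1]`, which bears Br1 and C2.

Three things have to be known: how high the climb stands, how long the two changing bonds are at the saddle point, and where on the path that saddle point lies. None of them can be read off the drawing, so each needs its own reasoning and then its own number.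

How high should the climb be? The forecaster reasoned that charge is created from neutral partners, so the polar medium should favour the transition state and the ionic products. Sulfur was thought to be soft and polarizable and to suit the soft carbon-bromine electrophile. The forecaster assumed that sulfur should be only a modest nucleophile by basicity. The forecaster judged that the meta chloro group should weaken the sulfur only slightly. The forecaster reasoned that the ethyl group should slow the attack only slightly beside a methyl electrophile. The forecaster inferred a figure for the barrier from these points.

What about the lengths? The forecaster reasoned that sulfur-carbon bonds are long, so S7-C2 should stand well stretched at the saddle point. The forecaster expected C2-Br1 to reach about the same length. And the position? The forecaster argued that neutral reactants turning into charged species might draw the transition state toward the products. The forecaster judged that a sulfur attacking a primary carbon would be a fairly balanced exchange, and it concluded that the transition state should be central.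

How high, then, is the climb? The convention has to come ahead of the figure. Barriers are counted from the separated molecules; unless something else is named they are given in electronic energy, in a conductor-like polarizable continuum model of acetonitrile, at B3LYP-D3(BJ)/ma-def2-SVP (with p functions on hydrogen); the geometries were optimised in that medium too. For partner A meeting partner B, the calculation arrives at a barrier in electronic energy above the separated molecules at B3LYP-D3(BJ)/ma-def2-SVP (with p functions on hydrogen) in a conductor-like polarizable continuum model of acetonitrile that comes to 11.3 kcal/mol. The blind forecast of 22.0 kcal/mol for the barrier in electronic energy above the separated molecules at B3LYP-D3(BJ)/ma-def2-SVP (with p functions on hydrogen) in a conductor-like polarizable continuum model of acetonitrile was 10.7 kcal/mol too high.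

And how do the two ends of the step compare? Across the whole step the computed value is a reaction energy in electronic energy between the separate, relaxed molecules of the two sides at B3LYP-D3(BJ)/ma-def2-SVP (with p functions on hydrogen) in a conductor-like polarizable continuum model of acetonitrile that comes to -8.8 kcal/mol.

What kind of point has been found at the top? The optimised structure has a single imaginary frequency of 373i cm-1, and the path runs in one stage. How is the motion over the top shared out? S7-C2 makes up 55% of the stretching of the two forming and breaking bonds in the imaginary mode, and C2-Br1 makes up 45% of the stretching of the two forming and breaking bonds in the imaginary mode.

Now the geometry of that point. For the forming bond the reference is S7-C2 at 1.83 Å at the product end of the path, against S7-C2 at 2.50 Å at the transition state. The forecast of 2.50 Å for S7-C2 was exactly right, which counts as a hit. For the breaking bond the reference is C2-Br1 at 1.99 Å at the reactant end of the path, against C2-Br1 at 2.59 Å at the transition state. The forecast of 2.50 Å for C2-Br1 was 0.09 Å too short, which counts as a hit.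

Which way do the frontier orbitals point? The separated molecules offer the HOMO of partner A at -6.3 eV and the LUMO of partner B at -0.6 eV. The gap from the HOMO of partner A to the LUMO of partner B, 5.8 eV, is smaller than the gap from the HOMO of partner B to the LUMO of partner A, 6.8 eV.

Which partner gives and which takes at the top? One definition is needed here: by bond order is meant the Wiberg bond order in the IAO basis, by charge the IAO charge. In the calculation, partner A has given up 0.32 e of charge at the transition state, and partner B has taken up 0.32 e of charge at the transition state. Atom by atom, sulfur carries 0.04 e on S7 at the reactant end of the path, against 0.26 e on S7 at the transition state. Bromine carries -0.15 e on Br1 at the reactant end of the path, against -0.67 e on Br1 at the transition state. The carbon between them has -0.22 e on C2 at the reactant end of the path, against -0.11 e on C2 at the transition state.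

There remains the question of position: how far has each bond travelled? The saddle point carries S7-C2 with a bond order of 0.39 and C2-Br1 with a bond order of 0.41. S7-C2 has made 40% of its change in bond order, and C2-Br1 has made 57% of its change in bond order. On average the two forming and breaking bonds stand at 49% of their change in bond order, with a synchronicity of 0.83 at the transition state. The blind forecast that the transition state would be central holds: the saddle point is central. This step's barrier is better taken from ωB97M-V/def2-TZVP, which on the same geometries gives 18.3 kcal/mol.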